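Start with what sits on the reacting atoms in `[CH2:1]=[S+:8][O-:2].COC(=O)[CH:5]=[CH2:7]>>COC(=O)[C@H:5]1[CH2:1][S:8][O:2][CH2:7]1`. The step drawn here, read from left to right, is a 1,3-dipolar cycloaddition of a sulfine (a thiocarbonyl oxide) to an alkene.

The sulfine `[CH2:1]=[S+:8][O-:2]` carries hydrogens and nothing else by way of substituents. C1 is a plain methylene end, with two hydrogens, double-bonded to S8. S8 has O2 as its other neighbour, and the drawing puts a plus charge on S8 and a minus charge on O2. The partner `[CH2:7]=[CH:5]C(=O)OC` is methyl acrylate, with its double bond between C5 and C7. C7 is the open methylene end, bearing two hydrogens. C5 bears one hydrogen and the methyl ester group, joined through the carbonyl carbon of the ester, which places that carbonyl right next to a reacting atom. This ester group is the one substituent on the five reacting atoms.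

Reading across the arrow, C1 of the sulfine pairs with C5, the carbon that holds the ester, and O2 pairs with C7, the methylene end. C1-C5 forms as a new carbon-carbon bond, and O2-C7 forms as a new carbon-oxygen bond, in the same step. C1-S8 drops to a single bond, and C5-C7 drops to a single bond. S8-O2 is drawn as a single bond on each side of the arrow, and the drawn charges on S8 and O2 are gone on the right. At the saddle point the reacting atoms form a ring of five atoms, in an endo arrangement with the ester carbonyl s-trans to the C5-C7 double bond.

The product has a new five-membered ring made of three carbons, S8 and O2. In it, C5 is a stereocentre bearing the ester group and one hydrogen, C1 and C7 are methylene carbons on either side of C5, and S8 and O2 carry no substituent.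

The geometries come from B3LYP-D3(BJ)/def2-SVP; the barriers, electronic energies in the gas phase, count from the separated molecules. This step's barrier reads 14.9 kcal/mol at B3LYP/def2-SVP and 7.3 kcal/mol at B3LYP-D3(BJ)/def2-SVP, a move by -7.6 kcal/mol. For that change the class's median is -10.3 kcal/mol over 423 steps computed alike; eight of ten lie between -12.4 kcal/mol and -8.1 kcal/mol; this step lies over the upper end of that span. For a next step of this class computed alike: add the class's median to the barrier at B3LYP/def2-SVP and allow for 2.2 kcal/mol: so near the sum came to the barrier at B3LYP-D3(BJ)/def2-SVP in eight of ten or more of these steps. Tried on this step: 4.6 kcal/mol expected, 7.3 kcal/mol found at B3LYP-D3(BJ)/def2-SVP: off by 2.7 kcal/mol, outside the allowance. Oxidised sulfur needs a larger basis than def2-SVP. On the same geometries the more reliable ωB97M-V/def2-TZVP gives this step a barrier of 18.3 kcal/mol.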